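Let us begin with what the forecaster could see, and what not. It could see two molecules, `[CH2:5]=[CH2:1]` and `N[CH2:8][CH2:3]N`, and the two products drawn for them, `[CH3:1][CH3:5]` and `N/[CH:8]=[CH:3]\N`. It was told which bonds change, and it was told what to guess. It saw no energy, no distance and no bond order from any calculation.

What do the drawings say to you? Two hydrogen atoms change hands. C1-H8 forms and C5-H3 forms. H8-C8 breaks and H3-C3 breaks. C8-C3 rises to a double bond, and C1-C5 drops to a single bond. Count the reacting atoms around the loop, C1, H8, C8, C3, H3 and C5, and you have a ring of six atoms at the transition state.

Now the reasoning toward the guesses. The forecaster reasoned that each amino group should weaken the carbon-hydrogen bond next to it. It reasoned that the nitrogen lone pair would stabilise the carbon from which the hydrogen departs. It expected the amino groups to conjugate with the new double bond in the product, and it thought that this would help the transition state as well. The forecaster judged that the alkene partner would offer no polar assistance. It expected two hydrogens in flight at once to demand a good deal of bond reorganisation. On the height of the barrier, the forecaster concluded that these two sides of the argument should leave it high but not extreme.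

And the look of the transition state? The forecaster expected the step to release some energy, and it guessed a central transition state. The forecaster assumed that the two transferring hydrogens would be equivalent by symmetry. The two forming bonds should then be still long and equal in length, it thought.

Now turn to the calculation, geometry before energy. The saddle point it gives has 1.54 Å for C1-H8 and 1.30 Å for C5-H3 and 1.26 Å for H8-C8 and 1.46 Å for H3-C3 at the transition state. Set the two forming bonds side by side: C5-H3 at the transition state, 1.30 Å, is shorter than C1-H8, 1.54 Å. For the two breaking bonds, H8-C8 at the transition state, 1.26 Å, is shorter than H3-C3, 1.46 Å.

How far has each bond come? A word on definitions is needed here: charges are IAO charges and bond orders are Wiberg bond orders in the IAO basis, at B3LYP-D3(BJ)/def2-SVP on the data set's geometries. On the forming pair, C1-H8 has made 36% of its change in bond order at the transition state, and C5-H3 has made 58% of its change in bond order. On the breaking pair, H8-C8 has made 37% of its change in bond order, and H3-C3 has made 59% of its change in bond order. Over all four, the four forming and breaking bonds have made 47% of their change in bond order on average. The calculation also gives a synchronicity of 0.85 at the transition state.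

How high is the saddle point? You need a convention for that question: what follows is electronic energy at B3LYP-D3/TZVP in the gas phase wherever nothing else is named, with each barrier counted from the separate reactants, each as the data set optimised it on its own. The energies are the RGD1 data set's own, at B3LYP-D3/TZVP; the set assigned the saddle point to this reaction with a trained classifier and reports no path followed from it at a DFT level; bond orders and charges are ours, at B3LYP-D3(BJ)/def2-SVP on the data set's geometries. The calculation gives a barrier of 42.2 kcal/mol in electronic energy at B3LYP-D3/TZVP in the gas phase (above the separate reactants, each as the data set optimised it on its own). For the two sides of the equation it gives a reaction energy of -12.7 kcal/mol in electronic energy at B3LYP-D3/TZVP in the gas phase (between the molecules of the two sides, each as the data set optimised it on its own). For the back reaction it gives a 55.0 kcal/mol reverse barrier in electronic energy at B3LYP-D3/TZVP in the gas phase (above the separate products, each as the data set optimised it on its own).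

That leaves the verdicts, item by item. On the height: the blind forecast of 42.0 kcal/mol for the barrier in electronic energy at B3LYP-D3/TZVP in the gas phase (above the separate reactants, each as the data set optimised it on its own) came out 0.2 kcal/mol too low, which counts as a hit. On the place of the saddle point between the two sides: the blind forecast that the transition state would be central holds: the transition state is central. On the bond from the alkene carbon C1 to its new hydrogen: the blind forecast of 1.52 Å for C1-H8 at the transition state came out 0.02 Å too short, which counts as a hit. On its partner at C5: the forecast of 1.52 Å for C5-H3 came out 0.22 Å too long.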